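`C[C:6]1=[CH:9][CH2:10][CH:1]=[C:8](c2ccc(Cl)cc2)[CH2:4]1`

A methyl group sits on C6 and a para-chlorophenyl group sits on C8 in the reaction as drawn, `C[C:6]1=[CH:9][CH2:10][CH:1]=[C:8](c2ccc(Cl)cc2)[CH2:4]1>>C[c:6]1[cH:9][cH:10][cH:1][c:8](-c2ccc(Cl)cc2)[cH:4]1.[H][H]`. The step drawn here, read from left to right, is a loss of dihydrogen from a cyclohexa-1,4-diene to an arene.

The reactant is a six-membered carbon ring with two double bonds, one between C6 and C9 and the other between C8 and C1. The two methylene carbons, C10 and C4, are separated by two ring atoms on either side. C4 lies between the two carbons that bear the substituents, with C6 and its methyl group on one side and C8 and its chlorophenyl group on the other. C10 lies between C9 and C1, and each of those carbons bears one hydrogen and no other group. The reacting hydrogens are H10 on C10 and H4 on C4, one from each methylene carbon.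

The bonds H10-C10 and C4-H4 break, and the new bond H10-H4 forms. Those two hydrogens leave as one dihydrogen molecule. No carbon-carbon bond breaks or forms, and the ring stays whole. Within it, C10-C9, C10-C1, C6-C4 and C4-C8 gain double-bond character, while C9-C6 and C8-C1, the two double bonds of the reactant, give up part of theirs. The methyl group and the chlorophenyl group stay on their carbons, and the chlorine stays para on its own ring.

What is new in the product is the benzene ring, which carries the methyl group and the chlorophenyl group meta to each other, with C10 and C4 now bearing one hydrogen each.

Counted from the reactant at its lowest located minimum: electronic energies, gas phase, geometries from B3LYP-D3(BJ)/def2-SVP throughout. The barrier of this step: 46.2 kcal/mol at B3LYP-D3(BJ)/def2-SVP; 49.9 kcal/mol at ωB97M-V/def2-TZVP; the move, +3.7 kcal/mol. Eight of ten of the 73 steps of its class computed alike show a move between +3.2 kcal/mol and +4.0 kcal/mol, with a median of +3.6 kcal/mol: this step lies inside that span. In eight of ten or more of these steps the class's median, added to the barrier at B3LYP-D3(BJ)/def2-SVP, gave the barrier at ωB97M-V/def2-TZVP to within 0.4 kcal/mol: on a next step of the class computed alike allow for that much. Held against this step: the sum, 49.8 kcal/mol, lies 0.1 kcal/mol from the barrier at ωB97M-V/def2-TZVP, 49.9 kcal/mol: inside the allowance.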